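For the bonds to be made and broken, named by atom label, the place to start is the drawn reaction: `Fc1ccccc1[C:5]#[N+:1][S-:6].C[C:8]#[C:4]CO>>C[c:8]1[s:6][n:1][c:5](-c2ccccc2F)[c:4]1CO`. As drawn, from left to right, this step is a 1,3-dipolar cycloaddition of a nitrile sulfide to an alkyne.

Two bonds have to be made, C5-C4 and S6-C8, and none has to break outright. The nitrile sulfide `Fc1ccccc1[C:5]#[N+:1][S-:6]` is a three-atom chain: C5 is triple-bonded to N1, and N1 is joined to S6. N1 carries the formal plus charge and S6 the formal minus charge. C5 carries an ortho-fluorophenyl group, and S6 has no other substituent. The alkyne `C[C:8]#[C:4]CO` is a small propargylic alcohol, with C8 and C4 joined by a triple bond. C8 carries a methyl group and C4 a hydroxymethyl group, so neither alkyne carbon has a hydrogen on it. The labels pair the ends up in one way: the carbon end of the chain meets the alkyne carbon with the hydroxymethyl group, and the sulfur end meets the alkyne carbon with the methyl group. C5-N1 and C4-C8 are both drawn as triple bonds on the left, and both atom pairs stay joined on the right, as ring bonds. The fluorine and the alcohol group stand away from the bonds that change and come through as drawn. What is new on the right is a five-membered ring of S6, N1, C5, C4 and C8, the isothiazole `C[c:8]1[s:6][n:1][c:5](-c2ccccc2F)[c:4]1CO`, in which C5 bears the aryl group, C4 the hydroxymethyl group and C8 the methyl group.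

The geometries come from B3LYP-D3(BJ)/def2-SVP; the barriers, electronic energies in the gas phase, count from the separated molecules. 8.2 kcal/mol at B3LYP-D3(BJ)/def2-SVP, 12.2 kcal/mol at ωB97M-V/def2-TZVP: this step's barrier moves by +4.0 kcal/mol between the two. The 298 steps of its class computed alike show +3.9 kcal/mol in the median for that change, eight of ten between +3.2 kcal/mol and +5.3 kcal/mol: this step lies inside that span. For a next step of this class computed alike: add the class's median to the barrier at B3LYP-D3(BJ)/def2-SVP and allow for 1.4 kcal/mol: so near the sum came to the barrier at ωB97M-V/def2-TZVP in eight of ten or more of these steps. Tried on this step: 12.1 kcal/mol expected, 12.2 kcal/mol found at ωB97M-V/def2-TZVP: off by 0.1 kcal/mol, inside the allowance.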